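The bonds to be made and broken carry their atom labels in the reaction `C[C:6](/[CH:5]=[C:3](/c1ccc([N+](=O)[O-])cc1)[CH:1]=[CH2:8])=[C:2]=O>>C[C:6]1=[CH:5][C:3](c2ccc([N+](=O)[O-])cc2)=[CH:1][CH2:8][C:2]1=O`. The step drawn here, read from left to right, is a six-electron ring closure of a dienylketene to a cyclohexa-2,4-dienone.

The reactant is an open chain of six carbon atoms, running C2, C6, C5, C3, C1, C8. C2 is the central carbon of the ketene unit, with one double bond to oxygen and a second to C6. C6 bears a methyl group and is joined by a single bond to C5. C5 bears one hydrogen and is joined by a double bond to C3. C3 carries a para-nitrophenyl group and is joined by a single bond to C1. C1 bears one hydrogen and is joined by a double bond to C8, and C8 is the methylene end of the chain, with two hydrogens. The nitro group is drawn with a formal positive charge on nitrogen and a formal negative charge on one oxygen.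

One bond forms: C2-C8 joins the two ends of the chain. No bond is marked as breaking, and each of the other changes lies in the bond order along the chain. C2-C6 drops to a single bond. C6-C5 rises to a double bond. C5-C3 drops to a single bond. C3-C1 rises to a double bond. C1-C8 drops to a single bond. The hydrogens stay on their carbons, and the methyl group, the para-nitrophenyl group and the carbon-oxygen double bond are drawn alike on both sides.

The product is a six-membered carbon ring with a ketone at C2. C8 is now a ring methylene between C1 and C2, and it is the one ring atom that bears a double bond to nothing.

Both barriers count from the minimum at the reactant end of the path, at B3LYP-D3(BJ)/def2-SVP, with geometries and harmonic frequencies of that level, as an ideal gas at 298.15 K and 1 atm; in this class one molecule passes through the saddle point. From electronic to Gibbs free energy a barrier adds three changes: zero-point energy, thermal enthalpy, and entropy times minus the temperature. This reaction's barrier: 6.4 kcal/mol in electronic energy, 7.0 kcal/mol in free energy; the correction is +0.6 kcal/mol. One molecule keeps its translation and nearly all its rotation: the entropy term alone comes to +1.6 kcal/mol. 53 reactions counted for the class: a median correction of +1.0 kcal/mol, four in five between +0.6 kcal/mol and +1.2 kcal/mol; here it lies at the lower end of that range. A margin of 0.4 kcal/mol around the electronic barrier plus 1.0 kcal/mol took in at least four in five of these reactions: keep it for a further reaction. For this reaction the sum is 7.4 kcal/mol, the computed barrier 7.0 kcal/mol: a gap of 0.4 kcal/mol, inside the margin.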